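`CC(C)C(C)(C)[S@@H+:8][SiH2-:9]`

Two bonds are your concern in this step, S8-H8 and Si9-H8, and the labelled drawing names their sulfur and silicon atoms: `CC(C)C(C)(C)[S@@H+:8][SiH2-:9]>>CC(C)C(C)(C)[S:8][SiH3:9]`. As drawn, from left to right, this step is a shift of a hydrogen from sulfur to silicon in the Lewis adduct of a silylene with a single thiol molecule, the second half of the insertion into the S-H bond, computed in the gas phase. Which of the two bonds is new, and which is gone? On the left, H8 is bonded to sulfur; S8-H8 breaks. On the right, H8 is bonded to silicon; Si9-H8 forms. H8 is the one atom that both bonds share. What is the molecule on the left? It is a single molecule that carries two formal charges, a positive one on S8 and a negative one on Si9. And the molecule on the right? It is a neutral sulfide, with no formal charge on S8 or Si9, and its silicon end is a silyl group with three hydrogens. What else stands at the reacting atoms? S8 bears a tertiary alkyl group, whose attached carbon carries two methyl groups and an isopropyl group. Si9 bears two unnamed hydrogens on the left, and H8 joins them on the right.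

The two reaction energies told here are taken between the reactant and the product, each at its lowest located minimum, as the product side's energy less the reactant side's; throughout this class one molecule becomes another; geometries, harmonic frequencies and energies are all computed at B3LYP-D3(BJ)/def2-SVP in the gas phase; free energies are for ideal gases at 298.15 K, each species at 1 atm; the entropy term of a correction is minus that temperature times the change of entropy, so a loss of entropy gives it a plus sign. In electronic energy the reaction energy is -41.9 kcal/mol, in free energy -40.5 kcal/mol: this step's correction comes to +1.4 kcal/mol. By itself the entropy term is +0.8 kcal/mol: no molecule is gained or lost, so almost none of the free motion becomes vibration, or vibration free motion; the rest of the correction, +0.6 kcal/mol, is zero-point energy and thermal enthalpy. Across all classes, over 17,607 computed steps in which one molecule becomes another (none larger than 26 non-hydrogen atoms), the correction has a median of +0.1 kcal/mol, and four in five lie between -1.6 kcal/mol and +3.1 kcal/mol; a step of an unknown class can go by the rule by the count of molecules: its electronic reaction energy alone, with a margin of 3.0 kcal/mol. Narrowed to this class (141 counted steps) the median correction is +1.3 kcal/mol and four in five fall between +0.5 kcal/mol and +2.2 kcal/mol; this step's own correction lies inside that range. The class's own rule puts the reaction energy in free energy of a further step of the class at its electronic reaction energy plus 1.3 kcal/mol, margin 0.9 kcal/mol, that range's farthest reach from its median, which covers at least four in five of the counted steps; the two margins come from how far the corrections scatter; the error of the level itself is in neither; the class's margin, 0.9 kcal/mol, is more than half of its median correction's 1.3 kcal/mol: the class's rule tells the sign of the correction rather than its size. Here the rule by the count of molecules leaves -41.9 kcal/mol as it stands, and the calculation gives -40.5 kcal/mol: a gap of 1.4 kcal/mol, inside that rule's margin of 3.0 kcal/mol. With the class known, -41.9 kcal/mol plus 1.3 kcal/mol comes to -40.6 kcal/mol, which leaves 0.1 kcal/mol to the computed -40.5 kcal/mol, inside the class's margin of 0.9 kcal/mol; on this step the class's rule is the closer of the two.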